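Begin at the reactant end of the path, and take the two molecules just as they are drawn. Here is the whole step, with labels on the reacting atoms: `COC(=O)[CH:1]=[N+:3]=[N-:6].O=S(=O)(c1ccc(Cl)cc1)[C:7]#[N:4]>>COC(=O)[C@H:1]1[N:3]=[N:6][N:4]=[C:7]1S(=O)(=O)c1ccc(Cl)cc1`. The step drawn here, read from left to right, is a 1,3-dipolar cycloaddition of a diazo compound to a cyano group.

Look at the left-hand molecule with me. C1 carries one hydrogen and the ester group, and it is double-bonded to N3, which has a formal plus charge. N3 is double-bonded in turn to the end atom N6, which has a formal minus charge. Now the partner. C7 is triple-bonded to N4, and on its other side C7 is joined to the sulfur of a sulfonyl group, and that sulfur also bears a benzene ring with a chlorine on it.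

Now compare the right-hand side of the drawing. You can count a ring of five atoms there: C1, N3, N6, N4 and C7. Two bonds form to close it, C1-C7 and N6-N4. C1-N3 drops to a single bond, and C7-N4 goes from triple to double as drawn. N3-N6 is drawn double on both sides. The ester group stays on C1, and the sulfonyl group stays on C7.

The drawing tells you which bonds are involved. What it leaves open is how high the path climbs and in what sequence the bonds change. Keep two conventions in mind from here on. Unless something else is named, an energy here is an electronic energy at B3LYP-D3(BJ)/def2-SVP in the gas phase and a barrier is counted from the complex of the two partners. Bond orders are Wiberg bond orders in the IAO basis.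

Take C1-C7 and N6-N4 as the two bonds to watch. The point at 26% of the stretch of the path in which the bonds change has an electronic energy at B3LYP-D3(BJ)/def2-SVP in the gas phase of 11.2 kcal/mol above the complex of the two partners, with 2.15 Å for C1-C7 (bond order 0.26), 2.51 Å for N6-N4 (0.12).

Where does the transition state lie? The transition state comes at 39% of the stretch of the path in which the bonds change. How high is it? The calculation gives a barrier of 13.3 kcal/mol at B3LYP-D3(BJ)/def2-SVP in the gas phase, in electronic energy, above the complex of the two partners. Beside it stands a barrier of 17.4 kcal/mol at ωB97M-V/def2-TZVP//B3LYP-D3(BJ)/def2-SVP in the gas phase, in electronic energy, above the complex of the two partners.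

How far have the two forming bonds come there? The two forming bonds have made 34% of their change in bond order at the transition state, on average: by that measure (under 40% early, over 60% late) it is early; where it lies on the way, in per cent of the stretch, is another measure. Which of them has come further? C1-C7 is further along than N6-N4 at the transition state.

Do C1-C7 and N6-N4 change together or one after the other? Along the path C1-C7 changes before N6-N4. At what points of the stretch does each reach the middle of its change? C1-C7 has made half of its change by 40% of the stretch of the path in which the bonds change, and N6-N4 has made half of its change by 66% of that stretch. The path has a single stage.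

Now look at C1-C7 and N6-N4 once more. The point at 99% of the stretch of the path in which the bonds change has an electronic energy at B3LYP-D3(BJ)/def2-SVP in the gas phase of 2.1 kcal/mol below the complex of the two partners, with 1.52 Å for C1-C7 (bond order 0.95), 1.58 Å for N6-N4 (0.89).

From the point at 99% of that stretch the energy has 2.8 kcal/mol yet to fall to the minimum at the product end of the path. The step comes out with a -4.9 kcal/mol reaction energy at B3LYP-D3(BJ)/def2-SVP in the gas phase, in electronic energy, between the minima at the two ends of the path.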